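Here is the step on our board: `[Pd+:1]<-1<-2([c:4]3cc(OC)c(O)c(/C=C4\SC(=NC4=O)c4ccc(C)cc4)c3)(<-[CH2:2]=[CH:3]1C#N)<-[P:5](C)(C)CCC[P:6]2(C)C>>[Pd+:1]<-12<-3(<-[P:5](CCC[P:6]3(C)C)(C)C)<-[cH]3[c:4]1([CH2:2][C@@H:3]2C#N)cc(OC)c(c3/C=C1/C(N=C(S1)c1ccc(cc1)C)=O)O`. We begin at the far end with the methylphenyl group on the thiazolone ring, cross the exocyclic carbon-carbon double bond to the benzene ring with its hydroxy and methoxy groups, and arrive at C4, bonded to Pd1. The step is the shift of an aryl carbon from cationic palladium to a bound alkene. At the start Pd1 bears bis(dimethylphosphino)propane, and the remaining site holds an alkene, C2-C3, side-on, with the cyano group on C3. In the drawing C4-C2 forms while Pd1-C2 breaks and Pd1-C4 loosens. The source of energies and structures is OrbMol v2 (a neural network potential). The system bears one positive charge, and no counterion was included.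

The forecaster had the structures, the type of step, the method and a remark on the start, but no number. The forecaster began with the diphosphine, whose methyl groups on phosphorus promised strong donation and left the reacting site open. The forecaster judged that the starting position of the alkene trimmed the barrier. With hydrogens on the ring positions beside C4 and an electron-rich ring, the forecaster reasoned that the aryl was ready to migrate as a nucleophile. The cyano group polarised the alkene and marked C2 as the electrophilic end, and the cationic metal and the acceptor alkene together seemed to promise a moderate barrier. The saddle was pictured as the usual cyclic one, early to central, with the ipso carbon still in contact with the metal. Beyond it a carbon-carbon sigma bond replaced a pi bond and the ring filled the vacant site, though the metal-carbon bond beside the cyano group looked modest, and the forecaster settled on a clearly downhill step.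

Now we turn to the calculation and set the geometry on the board. On Pd1, C4 lies opposite P5 at the start and C3 opposite P6 at the end, and no rearranged form was computed. At the start the alkene already lies near the plane of the other ligands, and the cost of turning it from an upright form is not counted. How far does C4 travel toward C2? C4-C2 is 2.62 Å at the start, 2.09 Å in the transition state and 1.52 Å at the end. For C4-C2 in the transition state the forecast was 2.05 Å, 0.04 Å too short. What happens to the aryl on the metal? At the start Pd1-C4 is 2.06 Å, at the saddle point 2.13 Å. The forecast of 2.12 Å for Pd1-C4 in the transition structure came out 0.01 Å too short. And the alkene carbons? Pd1-C2 passes from 2.38 Å at the start to 2.33 Å in the transition state and to 2.80 Å at the end. Pd1-C3 is 2.16 Å in the transition structure and 2.09 Å at the end. C3-C2 stands at 1.42 Å in the transition state, against 1.36 Å at the start and 1.54 Å at the end. What does the metal hold once the step is over? The ring that moved stays on Pd1 at the end, side-on through C4 and its neighbour. On the chelate, at the transition state Pd1-P5 comes to 2.32 Å; it is 2.39 Å at the start and 2.26 Å at the end. Pd1-P6 moves from 2.27 Å through 2.30 Å at the saddle to 2.36 Å.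

OrbMol v2 was fitted to ωB97M-V/def2-TZVPD, and a small network trained at this level on like steps corrected its electronic energies. With that in hand, we take up the energies. The zero is the starting form, with gas-phase electronic energy, save where noted. We find a saddle point 3.3 kcal/mol above the start in electronic energy. The barrier rests on one initial conformer. The guess for the barrier in electronic energy, 14.0 kcal/mol, turned out 10.7 kcal/mol too high. Beside it on the board we write a free energy barrier of 3.8 kcal/mol at 298 K and one atmosphere (Grimme's treatment of low modes). The correction enters the electronic energy only, and the thermal terms are the potential's own. How far downhill does the step run? Counted from the start, the final form is 35.3 kcal/mol lower in electronic energy. The guess of -15.0 kcal/mol for end minus start in electronic energy lay 20.3 kcal/mol too high. In free energy at 298 K, the end minus the start is -33.2 kcal/mol. We finish with a barrier that comes to 38.6 kcal/mol in electronic energy for the way back on the board.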